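In `C[BH-:8](C)[N+:9](c1cc(F)cc(F)c1)=[CH2:6]>>C[B:8](C)[N:9](c1cc(F)cc(F)c1)[CH3:6]`, the bond to make is H8-C6 and the bond to break is B8-H8. The step drawn here, read from left to right, is a hydride shift from boron to carbon in the Lewis adduct of a borane and an imine. The step starts from the Lewis adduct of the borane and the imine, and the B-N bond stays; the saddle point and the path are computed here for that adduct alone, in the gas phase.

The reactant `[CH2:6]=[N+:9]([BH-:8](C)C)c1cc(F)cc(F)c1` is one molecule with two opposite formal charges drawn on neighbouring atoms. B8 carries the negative charge and bears two methyl groups, the hydrogen H8 and N9. N9 carries the positive charge and bears B8, an aromatic ring and C6, with a double bond to C6. C6 is a methylene end with two hydrogens of its own. The ring on N9 is a six-membered carbon ring with a fluorine on each of its two meta carbons.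

H8 passes from B8 to C6, and C6-N9 drops to a single bond. In the product `C[B:8](C)[N:9]([CH3:6])c1cc(F)cc(F)c1`, which has no formal charges, B8 bears three groups and no hydrogen, and C6 is a new methyl group on N9.

Gas phase, electronic energies, barriers from the reactant at its lowest located minimum; the geometries come from B3LYP-D3(BJ)/def2-SVP. This step's barrier reads 24.1 kcal/mol at B3LYP/def2-SVP and 24.0 kcal/mol at B3LYP-D3(BJ)/def2-SVP, a move by -0.1 kcal/mol. Among the 108 steps of its class computed alike the median move is 0.0 kcal/mol; between -0.5 kcal/mol and +0.6 kcal/mol lie eight of ten: this step lies inside that span. A small median move, 0.0 kcal/mol: the allowance is what to mind; for a next step of this class computed alike, add the class's median to its barrier at B3LYP/def2-SVP and allow 0.6 kcal/mol either way for the barrier at B3LYP-D3(BJ)/def2-SVP: in the class itself that held for eight of ten or more of the steps. By themselves this step's two barriers differ by 0.1 kcal/mol; the sum comes to 24.1 kcal/mol with the median, 0.1 kcal/mol away: within the allowance. This step is itself among the 108 steps counted.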